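`CC[C:5](C)=[N+:7]=[N-:4].C1CC1[C:8]#[CH:6]`

The diazo carbon C5 of `CC[C:5](C)=[N+:7]=[N-:4]` carries a methyl group and an ethyl group; its neighbour N7 bears the formal plus charge, and the end nitrogen N4 bears the formal minus charge. The alkyne `C1CC1[C:8]#[CH:6]` has a cyclopropyl group on its inner carbon C8 and a hydrogen on its end carbon C6. The reaction as drawn is `CC[C:5](C)=[N+:7]=[N-:4].C1CC1[C:8]#[CH:6]>>CC[C@:5]1(C)[N:7]=[N:4][CH:6]=[C:8]1C1CC1`. The step drawn here, read from left to right, is a 1,3-dipolar cycloaddition of a diazo compound to an alkyne.

The product, `CC[C@:5]1(C)[N:7]=[N:4][CH:6]=[C:8]1C1CC1`, is one molecule with a five-membered ring, which runs C5, N7, N4, C6, C8 and back to C5. Two bonds are new: C5-C8 joins the diazo carbon to the alkyne carbon with the cyclopropyl group, and N4-C6 joins the end nitrogen to the alkyne carbon with the hydrogen. C5-N7 drops to a single bond. C8-C6, triple in the alkyne, is a double bond in the ring. The formal charges on N7 and N4 are gone from the product. C5 has four different partners in the product, namely methyl, ethyl, N7 and C8, and it is drawn as one mirror-image form at that centre.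

The energies are electronic, in the gas phase; one set of geometries, optimised at B3LYP-D3(BJ)/def2-SVP, serves both levels; a reaction energy is the difference between the separate, relaxed molecules of the two sides. This step's reaction energy is -48.2 kcal/mol at B3LYP/def2-SVP and -57.3 kcal/mol at B3LYP-D3(BJ)/def2-SVP: the reaction energy shifts by -9.1 kcal/mol. For this class (479 counted steps), the shift has its median at -7.3 kcal/mol; -9.5 kcal/mol to -5.5 kcal/mol holds eight of ten; among those counted, this step lies inside that span. With a further step of this class in hand, take 7.3 kcal/mol off its reaction energy at B3LYP/def2-SVP to estimate the one at B3LYP-D3(BJ)/def2-SVP; the margin is 2.2 kcal/mol, that span's farthest reach from its median; such a margin covers the move from one level to the other and says nothing of the error left at the second. Worked on this step, -48.2 kcal/mol less 7.3 kcal/mol makes -55.5 kcal/mol, where B3LYP-D3(BJ)/def2-SVP gives -57.3 kcal/mol, a gap of 1.8 kcal/mol, inside the margin.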